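Bonds to make and break in `CC(=O)[C:2]#[N+:3][S-:6].[CH2:9]=[O:7]>>CC(=O)[C:2]1=[N:3][S:6][CH2:9][O:7]1`: C2-O7 and S6-C9 form, and no bond breaks outright as drawn. The step drawn here, read from left to right, is a 1,3-dipolar cycloaddition of a nitrile sulfide to a carbonyl group. On the left, `CC(=O)[C:2]#[N+:3][S-:6]` is the nitrile sulfide: C2 is triple-bonded to N3, N3 carries a formal plus charge, and the terminal S6 carries a formal minus charge. That C2 also bears an acetyl group. The partner `[CH2:9]=[O:7]` is formaldehyde, with C9 as its carbonyl carbon, O7 as its carbonyl oxygen and two hydrogens on C9. On the right, `CC(=O)[C:2]1=[N:3][S:6][CH2:9][O:7]1` is a single neutral molecule built on a five-membered ring. Its ring runs from C2 to N3, on to S6, then C9, then O7 and back to C2. O7-C9 drops to a single bond. C2-N3 is drawn triple on the left and double on the right. The formal charges at N3 and S6 are gone in the product as drawn. Throughout this class two molecules become one; the geometries, the harmonic frequencies and the energies all come from one level, B3LYP-D3(BJ)/def2-SVP in the gas phase; the two reaction energies told here are taken between the separate, relaxed molecules of the two sides, as the product side's energy less the reactant side's. This step's reaction energy: -37.9 kcal/mol in electronic energy, -33.1 kcal/mol with zero-point energy; the correction is +4.8 kcal/mol. Zero-point energy is what vibrations hold even at absolute zero; where two molecules join, part of their translation and rotation turns into new vibrations, which add to the product side's zero-point energy. Over all 22,029 computed steps in which two molecules become one, whatever their class, none larger than 28 non-hydrogen atoms, around a median of +4.5 kcal/mol, four in five of the corrections lie from +3.4 kcal/mol to +5.6 kcal/mol; so a step of no known class is estimated by its electronic reaction energy plus 4.5 kcal/mol, with 1.1 kcal/mol as the margin. That margin comes from the classes counted, most of them cycloadditions, and holds less often outside them. Narrowed to this class (63 counted steps) the median correction is +3.7 kcal/mol and four in five fall between +3.1 kcal/mol and +4.6 kcal/mol; the step told here stands over that range. The reaction energy with zero-point energy of a further step of this class is estimated by its electronic reaction energy plus 3.7 kcal/mol, the margin being 0.9 kcal/mol, as far as that range reaches from the median; the margins told here describe the correction's spread, not the reaction energy's accuracy. For this step the count of molecules alone leads to -33.4 kcal/mol, the calculation to -33.1 kcal/mol: a gap of 0.3 kcal/mol, inside the count's margin of 1.1 kcal/mol. The class's rule, worked likewise: -37.9 kcal/mol plus 3.7 kcal/mol gives -34.2 kcal/mol, 1.1 kcal/mol from the computed -33.1 kcal/mol, outside the class's margin of 0.9 kcal/mol; of the two the rule by the count of molecules lands nearer. This step's electronic reaction energy is better taken from ωB97M-V/def2-TZVP, which on the same geometries gives -47.2 kcal/mol.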